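`C=CC[N:4]=[N+:5]=[N-:9].CS(=O)(=O)[C:3](C)=[CH2:7]`

On the azide the allyl group sits on N4, and N9 is the terminal nitrogen; on the alkene, C3 carries a methyl group and a methylsulfonyl group, and C7 is a plain methylene end: `C=CC[N:4]=[N+:5]=[N-:9].CS(=O)(=O)[C:3](C)=[CH2:7]>>C=CC[N:4]1[N:5]=[N:9][C@:3](C)(S(C)(=O)=O)[CH2:7]1`. The step drawn here, read from left to right, is a 1,3-dipolar cycloaddition of an azide to an alkene. Two bonds form, N4-C7 and N9-C3, and a five-membered ring closes. C7-C3 drops to a single bond, and N4-N5 drops to a single bond as well.

A chemist planning this step wants to know how hard it is to start and how much it pays. From the structures one would expect the sulfonyl group to make the alkene electron poor. That should bring the barrier a little below that of an alkene without such a group. The forecaster judged that the extra methyl on C3 would add a small cost, and that the sulfonyl group would offset it. It reasoned that two new single bonds would make the step strongly exothermic. It also thought that the quaternary carbon at C3 would trim that gain somewhat.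

Now the height of the climb. Unless something else is named, an energy here is an electronic energy at ωB97M-V/def2-TZVP on geometries from B3LYP-D3(BJ)/def2-SVP in the gas phase and a barrier is counted from the separated molecules. The calculation finds a 16.0 kcal/mol barrier at ωB97M-V/def2-TZVP//B3LYP-D3(BJ)/def2-SVP in the gas phase, in electronic energy, above the separated molecules. The blind forecast of 19.0 kcal/mol for the barrier in electronic energy above the separated molecules at ωB97M-V/def2-TZVP//B3LYP-D3(BJ)/def2-SVP in the gas phase proved 3.0 kcal/mol too high.

That same saddle point can be quoted in several kinds of energy, and it pays to walk through them in turn. First comes a 17.3 kcal/mol barrier at ωB97M-V/def2-TZVP//B3LYP-D3(BJ)/def2-SVP in the gas phase, in electronic energy with zero-point energy, above the separated molecules. The enthalpy of activation is the climb in heat content from the separated molecules to the saddle point, with vibrational and thermal energy counted in. Next stands a 16.7 kcal/mol barrier at ωB97M-V/def2-TZVP//B3LYP-D3(BJ)/def2-SVP in the gas phase, in enthalpy, above the separated molecules. Free energy follows, with a 31.1 kcal/mol barrier at ωB97M-V/def2-TZVP//B3LYP-D3(BJ)/def2-SVP in the gas phase, in free energy (harmonic, 1 atm), above the separated molecules. Turning to the low modes, the step shows a 31.4 kcal/mol barrier at ωB97M-V/def2-TZVP//B3LYP-D3(BJ)/def2-SVP in the gas phase, in free energy (low modes after Grimme, 1 atm), above the separated molecules. The standard state comes last, with a 29.2 kcal/mol barrier at ωB97M-V/def2-TZVP//B3LYP-D3(BJ)/def2-SVP in the gas phase, in free energy (harmonic, 1 M), above the separated molecules and a 29.5 kcal/mol barrier at ωB97M-V/def2-TZVP//B3LYP-D3(BJ)/def2-SVP in the gas phase, in free energy (low modes after Grimme, 1 M), above the separated molecules. Over this whole walk, the barrier, counted from the separated molecules, rises by 13.5 kcal/mol when free energy (low modes after Grimme, 1 M) takes the place of electronic energy at B3LYP-D3(BJ)/def2-SVP in the gas phase.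

Now for where the step leads. The path has a -29.3 kcal/mol reaction energy at ωB97M-V/def2-TZVP//B3LYP-D3(BJ)/def2-SVP in the gas phase, in electronic energy, between the minima at the two ends of the path. The geometry method gives a -27.4 kcal/mol reaction energy at B3LYP-D3(BJ)/def2-SVP in the gas phase, in electronic energy, between the minima at the two ends of the path. The two sides show a -34.1 kcal/mol reaction energy at ωB97M-V/def2-TZVP//B3LYP-D3(BJ)/def2-SVP in the gas phase, in electronic energy, between the separate, relaxed molecules of the two sides. The blind forecast of -30.0 kcal/mol for the reaction energy in electronic energy between the separate, relaxed molecules of the two sides at ωB97M-V/def2-TZVP//B3LYP-D3(BJ)/def2-SVP in the gas phase proved 4.1 kcal/mol too high.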